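The bonds that change can be read from `CCOc1cnc[c:6]([N:7]=[N+:1]=[N-:5])[n:9]1>>CCOc1cnc[c:6]2[n:7][n:1][n:5][n:9]12`: N9-N5 has to be made, and no bond has to be broken as drawn. The reactant has a six-membered ring with two nitrogens and an ethoxy group. An azide chain stands on C6, running through N7 and N1 to N5, and the ring nitrogen N9 is bonded to C6. The chain end N5 carries the formal negative charge and N1 the formal positive charge. On the right, N5 is bonded to N9, and C6-N7 gains double-bond character. The product holds a five-membered ring with four nitrogens, fused to the six-membered ring. The step drawn here, read from left to right, is an azide-tetrazole ring closure.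

The saddle point between these two structures and the minima on both sides were optimised at B3LYP-D3(BJ)/def2-SVP. Every other level here is a single point on those geometries. A barrier always belongs to a level, and two questions stay open. How high is the climb from the reactant to this saddle point? How far does that number differ from one level to the next? Energies are given in electronic energy at B3LYP-D3(BJ)/def2-SVP in the gas phase and a barrier is counted from the reactant at its lowest located minimum, unless something else is named.

Take the dispersion term on its own: at B3LYP-D3(BJ)/def2-SVP, in electronic energy, the D3(BJ) dispersion term lowers the barrier, counted from the reactant at its lowest located minimum, by 1.1 kcal/mol. Another basis set under the same functional is the next case: from B3LYP-D3(BJ)/def2-SVP to B3LYP-D3(BJ)/def2-TZVP//B3LYP-D3(BJ)/def2-SVP the barrier, counted from the reactant at its lowest located minimum, moves by 0.4 kcal/mol: the two values count as about the same; both barriers are in electronic energy in the gas phase. Three levels then bring another functional and another basis set. With the first of them, from B3LYP-D3(BJ)/def2-SVP to M06-2X/def2-TZVP//B3LYP-D3(BJ)/def2-SVP the barrier, counted from the reactant at its lowest located minimum, rises by 2.1 kcal/mol; both barriers are in electronic energy in the gas phase. With the second, from B3LYP-D3(BJ)/def2-SVP to PBE0-D3(BJ)/def2-TZVP//B3LYP-D3(BJ)/def2-SVP the barrier, counted from the reactant at its lowest located minimum, falls by 1.3 kcal/mol; both barriers are in electronic energy in the gas phase. With the third, from B3LYP-D3(BJ)/def2-SVP to ωB97X-D/6-311+G(d,p)//B3LYP-D3(BJ)/def2-SVP the barrier, counted from the reactant at its lowest located minimum, moves by 0.1 kcal/mol: the two values count as about the same; both barriers are in electronic energy in the gas phase.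

With the shifts in hand, the barriers themselves can be set down in the same order. Level after level on the same structures (the saddle point and the minima on both sides, from B3LYP-D3(BJ)/def2-SVP), the barrier in electronic energy above the reactant at its lowest located minimum in the gas phase reads 24.4 kcal/mol at B3LYP-D3(BJ)/def2-SVP, 25.5 kcal/mol at B3LYP/def2-SVP, 24.0 kcal/mol at B3LYP-D3(BJ)/def2-TZVP, 26.5 kcal/mol at M06-2X/def2-TZVP, 23.1 kcal/mol at PBE0-D3(BJ)/def2-TZVP and 24.3 kcal/mol at ωB97X-D/6-311+G(d,p).

What separates reactant and product at these same levels? The calculation starts from a reaction energy that comes to 10.5 kcal/mol in electronic energy between the reactant and the product, each at its lowest located minimum at B3LYP-D3(BJ)/def2-SVP in the gas phase. Next comes a reaction energy that comes to 10.7 kcal/mol in electronic energy between the reactant and the product, each at its lowest located minimum at B3LYP/def2-SVP//B3LYP-D3(BJ)/def2-SVP in the gas phase. The change of basis set brings a reaction energy that comes to 9.8 kcal/mol in electronic energy between the reactant and the product, each at its lowest located minimum at B3LYP-D3(BJ)/def2-TZVP//B3LYP-D3(BJ)/def2-SVP in the gas phase. The first of the three remaining levels has a reaction energy that comes to 6.3 kcal/mol in electronic energy between the reactant and the product, each at its lowest located minimum at M06-2X/def2-TZVP//B3LYP-D3(BJ)/def2-SVP in the gas phase. The second has a reaction energy that comes to 4.1 kcal/mol in electronic energy between the reactant and the product, each at its lowest located minimum at PBE0-D3(BJ)/def2-TZVP//B3LYP-D3(BJ)/def2-SVP in the gas phase. The third has a reaction energy that comes to 5.5 kcal/mol in electronic energy between the reactant and the product, each at its lowest located minimum at ωB97X-D/6-311+G(d,p)//B3LYP-D3(BJ)/def2-SVP in the gas phase.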